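Start where the forecaster started, with the structures and nothing else. Here they are: `C[C:3](N)=[O:5].C[CH:2](N)[CH:6](N)[OH:7]>>N[CH:6]=[O:7].C[C:3](N)([OH:5])[CH:2](C)N`. What would you notice at a glance? The forecaster pictured one carbon handed between two carbonyl-type carbons, with a proton running between their oxygens.

Now read the drawing with me. Partner A is `C[CH:2](N)[CH:6](N)[OH:7]`, which bears C2, C6, O7 and H7, and partner B is `C[C:3](N)=[O:5]`, which bears C3 and O5. In the drawing, C2-C3 and H7-O5 form while C6-C2 and O7-H7 break. C6-O7 rises to a double bond and C3-O5 drops to a single bond. At the transition state the reacting atoms make a ring of six atoms: C2, C3, O5, H7, O7 and C6.

What could you conclude from the drawing alone? The forecaster reasoned that a carbon should be far worse at being transferred than a hydrogen, because its bonds are directional. To the forecaster, C3 should be a poor electrophile, because the nitrogen lone pair would delocalise into the amide carbonyl. A secondary carbon bearing a methyl group should also be a poor leaving nucleophile. Each of these difficulties should add to the barrier. The forecaster judged the two sides to be close in energy and expected a transition state roughly midway along the path. The forecaster expected C6-C2 to be stretched and O7-H7 to be lengthened with the proton partly shared, and it guessed a barrier to go with them.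

So how high is the climb? The level is M06-2X/def2-TZVP//B3LYP-D3(BJ)/def2-SVP in the gas phase and the energies are given in electronic energy, unless something else is named; a barrier is counted from the separated molecules. One figure is a barrier of 54.8 kcal/mol in electronic energy above the separated molecules at B3LYP-D3(BJ)/def2-SVP in the gas phase. The other is a barrier of 68.7 kcal/mol in electronic energy above the separated molecules at M06-2X/def2-TZVP//B3LYP-D3(BJ)/def2-SVP in the gas phase. The blind forecast of 40.0 kcal/mol for the barrier in electronic energy above the separated molecules at M06-2X/def2-TZVP//B3LYP-D3(BJ)/def2-SVP in the gas phase lies 28.7 kcal/mol under the calculated value.

How does that energy divide between the two partners? The 141.3 kcal/mol of electronic energy to distort partner A, the 14.5 kcal/mol of electronic energy to distort partner B and the electronic interaction energy of -101.0 kcal/mol between them add up to the barrier of 54.8 kcal/mol in electronic energy above the separated molecules at B3LYP-D3(BJ)/def2-SVP in the gas phase.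

Now look at the transition state itself. It has a single imaginary frequency of 230i cm-1, and C6-C2 makes up 57% of the stretching of the four forming and breaking bonds in the imaginary mode. Take the carbon-carbon bond that breaks: the path opens with a C6-C2 distance of 1.55 Å at the reactant end of the path and reaches a C6-C2 distance of 2.73 Å at the transition state. The forecast of 2.10 Å for C6-C2 is 0.63 Å shorter than the calculated value. Turn to the oxygen-hydrogen bond that breaks, which opens with an O7-H7 distance of 0.98 Å at the reactant end of the path and reaches an O7-H7 distance of 1.52 Å at the transition state. The forecast of 1.20 Å for O7-H7 is 0.32 Å shorter than the calculated value.

And the two bonds that form? The optimised structure has a C2-C3 distance of 2.75 Å and an H7-O5 distance of 1.03 Å. For comparison, the path ends with a C2-C3 distance of 1.56 Å at the product end of the path and an H7-O5 distance of 0.97 Å.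

Lengths are one measure, and you can also count electrons between atoms. The bond orders are of Wiberg's kind, in the IAO basis and the charges are IAO charges, at B3LYP-D3(BJ)/def2-SVP. How far has each bond come, then? C6-C2 stands at 80% of its change in bond order at the transition state, and O7-H7 stands at 78% of its change in bond order. On the forming side, H7-O5 stands at 78% of its change in bond order, and C2-C3 stands at 21% of its change in bond order. On average the four forming and breaking bonds stand at 64% of their change in bond order. The blind forecast that the transition state would be central does not hold: the transition state is late.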